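`COC(OC)/[C:5](=[CH:7]/[CH-:4][N+:8]#[C:9]C)[CH3:1]`

How far has the hydrogen H1 travelled between C1 and C9 at the top of the barrier, and how high is that barrier?

That is a good thing to ask, and we can take it slowly, beginning with the drawing: `COC(OC)/[C:5](=[CH:7]/[CH-:4][N+:8]#[C:9]C)[CH3:1]>>COC(OC)[C:5](/[CH:7]=[CH:4]\[N:8]=[CH:9]\C)=[CH2:1]`.

As drawn, from left to right, this step is a [1,6] shift of hydrogen from a methyl group, cis to the dipole on the far carbon of the vinyl group, to the nitrile carbon of a C-vinyl nitrile ylide, giving a 2-azatriene.

Look at the hydrogen's two ends. In the reactant, H1 is one of the three hydrogens on the methyl carbon C1, which is joined to C5. C5 also carries the dimethoxymethyl group. At the other end, C9 carries its own methyl group and a triple bond to N8. In this step, H1-C9 forms and H1-C1 breaks. The chain between them must reorganise as well: C1-C5 rises to a double bond, C7-C4 rises to a double bond, C5-C7 drops to a single bond, and N8-C9 drops to a double bond.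

That leaves us with several questions. Where does H1 sit at the transition state? Has one of its two bonds come further than the other? What has happened along the chain by then?

Start with the geometry. At the saddle point, H1-C9 at the transition state, 1.42 Å, is longer than H1-C1, 1.31 Å. For scale, the calculation has H1-C1 at 1.10 Å at the reactant end of the path and H1-C9 at 1.11 Å at the product end of the path.

Lengths alone leave the progress of each bond open, so we turn to bond orders, and the charges are IAO charges and the bond orders are of Wiberg's kind, in the IAO basis, at B3LYP-D3(BJ)/def2-SVP. H1-C9 has made 44% of its change in bond order at the transition state, and H1-C1 has made 45% of its change in bond order. At the transition state, H1-C1 and H1-C9 are about equally far along. This is a central transition state.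

Now the chain. The optimised structure has a C1-C5 bond order of 1.25 at the transition state, a C7-C4 bond order of 1.32 and a C5-C7 bond order of 1.51. The link N8-C4, drawn single at both ends, comes with an N8-C4 bond order of 1.40. Along the path the bonds change in one stage.

Does H1 cross as a bare proton or as a hydride? The calculation places a charge of 0.13 e on H1 at the reactant end of the path and a charge of 0.12 e on H1 at the transition state.

Now for the height. Unless something else is named, an energy here is an electronic energy at ωB97X-D/def2-TZVP on geometries from B3LYP-D3(BJ)/def2-SVP in the gas phase and a barrier is counted from the reactant at its lowest located minimum. Moving H1 across costs a barrier that comes to 14.7 kcal/mol above the reactant at its lowest located minimum, in electronic energy at ωB97X-D/def2-TZVP//B3LYP-D3(BJ)/def2-SVP in the gas phase.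

And where does the step end? Its end point lies at a -20.5 kcal/mol reaction energy between the reactant and the product, each at its lowest located minimum, in electronic energy at ωB97X-D/def2-TZVP//B3LYP-D3(BJ)/def2-SVP in the gas phase.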